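Which alkyne carbon ends up on oxygen when `C/[C:8](CC#N)=[S+:4]\[O-:3]` adds to `C[C:9]#[C:6]Br`?

Let us take it slowly and start with the drawings. In the first molecule, C8 carries a methyl group and a cyanomethyl group, and it is double-bonded to S4. S4 holds a formal positive charge and is bonded to O3, which holds a formal negative charge. So C8, S4 and O3 make a chain of three atoms, and its two ends, C8 and O3, are the atoms that take up new bonds. In the second molecule, the two reacting carbons are joined by a triple bond. C9 bears a methyl group and C6 bears the bromine. Each alkyne carbon has one substituent, so the two ends of the triple bond differ in that group alone.

That gives a fork, with two ways of laying the alkyne across the ends of the chain. On the bromo-bearing carbon at oxygen path, C8-C9 forms and O3-C6 forms, which leads to `C[C:9]1=[C:6](Br)[O:3][S:4][C@@:8]1(C)CC#N`. On the bromo-bearing carbon at carbon path, C8-C6 forms and O3-C9 forms, which leads to `C[C:9]1=[C:6](Br)[C@:8](C)(CC#N)[S:4][O:3]1`. Either way two new bonds form, and the product has a ring of five atoms: C8, S4, O3 and the two alkyne carbons. In both products C8-S4 drops to a single bond and C6-C9 ends as a double bond.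

The forecaster reasoned from the structures alone. The forecaster reasoned that O3 would be the nucleophilic end of the chain, with its negative charge. It reasoned that C8 would be electrophilic beside the positive sulfur and that the cyanomethyl group would deplete it further. The forecaster argued that bromine would pull electron density from C6 and push density from its lone pairs into C9. The forecaster thought that C6 should be the more electrophilic alkyne carbon and that C9 should be the richer one. The forecaster expected that O3 would bond to C6 and that C8 would pair with C9. It reasoned that the oxygen lone pairs would also delocalize into the carbon-bromine antibonding orbital at that transition state. The forecaster expected that the bromo-bearing carbon at oxygen path would have the lower barrier and would lie below the other by a stated gap.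

One convention for all that comes: unless something else is named, an energy here is an electronic energy at ωB97M-V/def2-TZVP on geometries from B3LYP-D3(BJ)/def2-SVP in the gas phase, and a barrier is counted from the separated molecules. Concerning the ranking of the two paths, the blind forecast that the bromo-bearing carbon at oxygen path would have the lower barrier does not hold: the barrier in electronic energy above the separated molecules at ωB97M-V/def2-TZVP//B3LYP-D3(BJ)/def2-SVP in the gas phase on the bromo-bearing carbon at oxygen path, 26.9 kcal/mol, is higher than that on the bromo-bearing carbon at carbon path, 22.1 kcal/mol. The blind forecast of 2.0 kcal/mol for the gap by which the bromo-bearing carbon at oxygen path would lie below the other, both barriers taken in electronic energy above the separated molecules at ωB97M-V/def2-TZVP//B3LYP-D3(BJ)/def2-SVP in the gas phase, came out 6.8 kcal/mol too large.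

Put as one figure, the barrier in electronic energy above the separated molecules at ωB97M-V/def2-TZVP//B3LYP-D3(BJ)/def2-SVP in the gas phase of the bromo-bearing carbon at oxygen path lies 4.8 kcal/mol above that of the bromo-bearing carbon at carbon path. The bromo-bearing carbon at carbon path is favoured over the bromo-bearing carbon at oxygen path, of the paths computed.

Where do the two transition states part ways? A word on terms: by bond order is meant the Wiberg bond order in the IAO basis, by charge the IAO charge, at B3LYP-D3(BJ)/def2-SVP. The transition state is early in both paths. The two paths are about the same in the mean share of their change in bond order that the two forming bonds have made, the charge on C8, the charge on O3 and the synchronicity, all at the transition state.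

The next atoms to look at are the alkyne carbons. On the bromo-bearing carbon at carbon path, C6 meets C8 and C9 meets O3, and the calculation has a charge of -0.26 e on C6 at the transition state of the bromo-bearing carbon at carbon path beside a charge of 0.06 e on C9. On the bromo-bearing carbon at oxygen path, C6 meets O3 and C9 meets C8, and the optimised structure carries a charge of -0.12 e on C6 at the transition state of the bromo-bearing carbon at oxygen path beside a charge of -0.09 e on C9.

Now the far side of the saddle point, the two drawn rings. In one ring C6 stands between O3 and C9, and in the other between C8 and C9. The reaction energy in electronic energy between the separate, relaxed molecules of the two sides at ωB97M-V/def2-TZVP//B3LYP-D3(BJ)/def2-SVP in the gas phase on the bromo-bearing carbon at carbon path, -57.3 kcal/mol, is lower than that on the bromo-bearing carbon at oxygen path, -52.8 kcal/mol.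

The same two transition states have a second pair of barriers, and there the barrier in electronic energy above the separated molecules at B3LYP-D3(BJ)/def2-SVP in the gas phase on the bromo-bearing carbon at oxygen path, 17.5 kcal/mol, is higher than that on the bromo-bearing carbon at carbon path, 12.3 kcal/mol.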